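`O=c1o[cH:4][cH:1][cH:6][c:5]1Cl.c1csc([C:7]#[CH:2])c1>>O=C1O[C@@H:4]2[CH:1]=[CH:6][C@@:5]1(Cl)[C:7](c1cccs1)=[CH:2]2`

`C[c:5]1c(=O)o[cH:4][cH:1][cH:6]1.c1csc([C:7]#[CH:2])c1>>C[C@:5]12C(=O)O[C@H:4]([CH:1]=[CH:6]1)[CH:2]=[C:7]2c1cccs1`

The two reactions drawn here belong to one class: read from left to right, each is a Diels-Alder reaction of a 2-pyrone with an alkyne.

The alkyne is the same in the chloro member and the methyl member: a thiophene ring bears C7, which is triply bonded to C2, and C2 carries one hydrogen. The other partner in each member is a pyrone, a six-membered ring of five carbons and one oxygen, with a carbonyl group beside that oxygen. Around the ring run the carbonyl carbon, the ring oxygen, C4, C1, C6 and C5, and C5 is bonded back to the carbonyl carbon. In both reactions two bonds form, C5-C7 and C4-C2, and no bond breaks as drawn. C1-C4 and C5-C6 each drop to a single bond, while C6-C1 rises to a double bond. C7-C2, triple in the alkyne, is a double bond in the product. The one group that is changed sits on C5: a chlorine atom in the chloro member, a methyl group in the methyl member. It therefore stands on a reacting atom, one that gains a bond. Each product is a bridged bicyclic lactone with C4 and C5 as bridgeheads. Three bridges of two atoms each link them: C6-C1, C7-C2, and the ring oxygen with the carbonyl carbon. The thiophene ring stays on C7, next to the group-bearing bridgehead.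

Every barrier below is an electronic energy at B3LYP-D3(BJ)/def2-SVP; for either member a barrier is the height above the separated molecules; a gap is called only where it is larger than 1.0 kcal/mol; each structure is the one optimised in the gas phase, with the solvent model added by a single-point calculation.

For the chloro member the barrier in the gas phase is 12.2 kcal/mol, for the methyl member it is 14.1 kcal/mol; the gap is 1.9 kcal/mol, and the lower barrier is the chloro member's.

The chloro member comes to a barrier of 13.1 kcal/mol in a conductor-like polarizable continuum model of acetonitrile, the methyl member to one of 15.0 kcal/mol; the chloro member's is the lower by 1.9 kcal/mol.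

The chloro member's barrier moves by +0.9 kcal/mol from the gas phase to the conductor-like model of acetonitrile, the methyl member's by +0.9 kcal/mol; the gap, the methyl member's barrier less the chloro member's, stays at +1.9 kcal/mol: unchanged to the tenth.

Over 550 counted pairs, made of 320 reactions of this class, a single barrier moves by a median of 1.2 kcal/mol, the gap of a pair by a median of 0.5 kcal/mol, signs left aside; eight of ten gaps stay within 0.9 kcal/mol; 355 of the pairs have a gap that is called in the gas phase: in the conductor-like model of acetonitrile the order is kept in 319 of these, turned round in none and too close to call in 36; this pair is among those counted.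

With a further pair of the class in view, the gap in the gas phase carries over to the conductor-like model of acetonitrile as it is, within 0.9 kcal/mol in eight cases of ten; the barriers themselves move at least twice as far: 1.2 kcal/mol in the median against 0.5 kcal/mol; these numbers leave aside how near the continuum model comes to the truth.

This pair's gap moves by 0.0 kcal/mol, within the allowance of 0.9 kcal/mol; and the order stands: the lower barrier is the chloro member's in the gas phase and in the conductor-like model of acetonitrile.

How often such an estimate holds was counted on some computed cases of the class; for further cases it may hold less often.

Outside that comparison, on the same geometries, the more reliable ωB97M-V/def2-TZVP gives gas-phase barriers of 20.8 kcal/mol for the chloro member and 22.1 kcal/mol for the methyl member.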